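`n1c2c(cnc1Nc1ccc(C)c(c1)C)CN(C(=O)N2C)c1[c:5]c(N(C(c2cc(C(F)(F)F)ccc2)=O)C[CH:7]=[CH2:8])ccc1C`

The bonds to look at are C8-C5 and C8-C7, in this step as drawn: `n1c2c(cnc1Nc1ccc(C)c(c1)C)CN(C(=O)N2C)c1[c:5]c(N(C(c2cc(C(F)(F)F)ccc2)=O)C[CH:7]=[CH2:8])ccc1C>>c1cc(C(=O)N2C[CH:7][CH2:8][c:5]3c(N4Cc5cnc(Nc6ccc(c(c6)C)C)nc5N(C4=O)C)c(C)ccc32)cc(c1)C(F)(F)F`. C8-C5 is the new bond, and nothing breaks as drawn; C8-C7 becomes a single bond. As drawn, the step is an attack of an aryl radical on an allyl group that closes a six-membered ring. C5 is the ring carbon that carries the unpaired electron in the reactant, and it has a substituted carbon on each side. One of these neighbours bears the amide nitrogen, the other the nitrogen of the cyclic urea. The amide nitrogen also carries a benzoyl group with a trifluoromethyl group on its ring, along with the allyl group, in which C8 is the terminal methylene and C7 the inner carbon. In the product as drawn, C7 carries the unpaired electron.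

With substituents on both sides of C5, how close do C8 and C5 come at the transition state? How far has the double bond stretched there? And how much does the step cost, and where does it finish?

In the reactant the computation shows a C8-C7 separation of 1.32 Å at the start of the path. The transition state has C8-C5 of length 2.37 Å in the transition state and C8-C7 at 1.34 Å in the transition state. In the product the computed structure has C8-C5 at 1.51 Å at the path's end and C8-C7 at 1.49 Å at the product end of the path.

The source of both geometries and energies is OrbMol v2 (a neural network potential). On to the height of the step: barriers start from the path's first minimum, as gas-phase electronic energy. The step has a 2.6 kcal/mol barrier. For the whole step the computation finds a -42.2 kcal/mol reaction energy between the minima at either end. The path began from a single starting conformer. The potential approximates ωB97M-V in def2-TZVPD.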